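What the forecaster could see were the drawn structures and the bonds that change; what it could not see was any number from the calculation. The reaction as drawn is `O=C(c1c2c(c(=O)n(CC(=O)NCc3ccc(OC)cc3)c[n:7]2)sn1)N.c1([CH2:9][Br:2])ccc(F)cc1>>c1c([CH2:9][n+:7]2c3c(c(n(c2)CC(=O)NCc2ccc(cc2)OC)=O)snc3C(=O)N)ccc(F)c1.[Br-:2]`. As drawn, the step is an SN2 attack on an alkyl halide by a pyridine-type nitrogen. Both reactants are neutral as drawn, and the products are a cation and a bromide anion. N7 bears no hydrogen and belongs to a six-membered ring, which is fused to a five-membered ring holding a nitrogen and a sulfur. C9 is the methylene carbon of the fluorobenzyl bromide, bonded to Br2 and to the fluorinated ring. Two bonds change: N7-C9 forms and C9-Br2 breaks.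

The forecaster reasoned that N7 was a weak nucleophile in an electron-poor ring. It expected the ring carbonyl and the neighbouring carboxamide to raise the barrier relative to a simple pyridine. It reasoned that the carboxamide might hold an amino hydrogen against the lone pair of N7, and that this contact would have to be given up on attack. The forecaster reasoned that several effects would pull the other way. It expected the aryl ring to stabilise the electron-deficient benzylic centre. Bromide was expected to be a good leaving group. The forecaster assumed that attractive contacts between the two large partners would lower the transition state relative to the separate molecules. The forecaster judged that these opposing effects would partly offset each other in the barrier. For the geometry, C9-Br2 should be stretched clearly beyond its normal length. N7-C9 should stay clearly longer than a finished bond, because the forecaster pictured a loose benzylic transition state.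

A neural network potential named OrbMol v2 produced both energies and geometries. Energies are gas-phase electronic energy, counted from the isolated molecules, if nothing else is said. For this step the calculation shows a 27.4 kcal/mol barrier. The blind guess of 22.0 kcal/mol for the barrier lies 5.4 kcal/mol under the calculated value. The path started from one initial conformer.

The geometry of the saddle point comes next. The charges and the Wiberg bond orders are those of GFN2-xTB. The three reacting atoms form an angle N7-C9-Br2 of 159° at the transition state. For the breaking bond, the optimised structure shows C9-Br2 with a bond order of 0.42 at the saddle point. The reactant side shows a C9-Br2 length of 1.96 Å at the path's start, and the saddle point shows C9-Br2 at 2.67 Å at the saddle. The guess of 2.50 Å for C9-Br2 is 0.17 Å shorter than the calculated value.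

The forming bond appears in the computed saddle point as N7-C9 with a bond order of 0.36. The product side has an N7-C9 length of 1.49 Å at the product end, and the saddle point has N7-C9 of length 1.94 Å in the transition structure. The forecast of 2.02 Å for N7-C9 is 0.08 Å longer than the calculated value. The potential mimics ωB97M-V in def2-TZVPD.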